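As drawn in `C/[C:7](=[CH:2]\N)[CH:8](C)[CH:5]=O>>C[C:7]1([CH:5]=O)[CH:2](N)[CH:8]1C`, an amino group stands on C2, a methyl group on C7, and C8 carries a methyl group and the formyl carbon C5. The bonds that change in this step: two carbon-carbon bonds form, a carbon-carbon bond breaks and a carbon-carbon double bond becomes a single bond; the members of its class, steps that start from one molecule, drawn from a public data set and recomputed here, share this pattern. In the steps of one class the same bonds change and the same ones share an atom; the members have at most 10 non-hydrogen atoms. The reactant is an open-chain aldehyde with an amino-bearing carbon-carbon double bond between C2 and C7, and C8, the saturated carbon that carries the formyl group, stands next to C7. Beyond the amino group, C2 bears one hydrogen; beyond its methyl group and C5, C8 also bears one hydrogen, and C5 bears a hydrogen and the carbonyl oxygen. C8-C5 breaks and C7-C5 forms. C8-C2 forms, and C7-C2 drops to a single bond. At the saddle point, the reacting atoms C2, C5, C7 and C8 form a ring of four atoms. The product is a cyclopropane with a new ring of three carbons, in which C7 now bears the methyl and formyl groups, C2 the amino group and a hydrogen, and C8 a methyl group and a hydrogen. B3LYP-D3(BJ)/def2-SVP, gas phase, for energies, geometries and harmonic frequencies alike; in this class one molecule passes through the saddle point, and both barriers count from the minimum at the reactant end of the path. Vibrations keep half a quantum each even at absolute zero: the zero-point energy; its change on the way to the saddle point goes into the barrier. With zero-point energy the barrier of this step reads 63.9 kcal/mol, in electronic energy 65.5 kcal/mol: they differ by the correction, -1.6 kcal/mol. -2.0 kcal/mol is the median correction over 257 of the class's steps, and -3.1 kcal/mol to -1.3 kcal/mol holds four in five of them; the step told here lies inside that range. With only the electronic barrier of a further step in hand: take off 2.0 kcal/mol, keep 1.1 kcal/mol as margin; at least four of five counted steps lay inside. Tried on this step: 65.5 kcal/mol with 2.0 kcal/mol taken off comes to 63.5 kcal/mol; the calculation gives 63.9 kcal/mol: 0.4 kcal/mol off, inside the margin.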